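Blind first look, structures only: `CC(=O)Oc1ccc(/[N:7]=[C:4](\C)[N:3]=[N+:1]=[N-:9])cc1>>CC(=O)Oc1ccc(-[n:7]2[c:4](C)[n:3][n:1][n:9]2)cc1`.

The step drawn here, read from left to right, is an azide-tetrazole ring closure.

The forecaster pictured N9 swinging toward N7 until the new N7-N9 bond closed a ring. Reading the drawing: N7 carries the aryl ring with its para acetate group, C4 carries the methyl group, and the chain N3, N1, N9 hangs on C4. The product has a five-membered ring.

The forecaster reasoned that the closure was unimolecular and concerted, with a small entropic cost. It expected the barrier to come mainly from bending the linear azide unit and from rotating the imine lone pair into position. Then the substituents. The forecaster judged the para acetate to be close to neutral overall, so that group should neither raise nor lower the barrier strongly. It thought the methyl on C4 a mild donor that would favour closure. It argued that the aryl ring would delocalize the lone pair on N7 and make that nitrogen slightly less nucleophilic toward N9, so the barrier should sit a little above that of an alkyl analogue.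

The saddle point got the same treatment. The forecaster pictured a forming bond still much longer than the final ring bond, with the azide only partly bent. It expected the stabilization of the new ring to be only beginning there, so the transition state should be early.

Now for the calculation: what follows is free energy (harmonic, 1 M) at ωB97M-V/def2-TZVP on geometries from B3LYP-D3(BJ)/def2-SVP in the gas phase wherever nothing else is named, with each barrier counted from the minimum at the reactant end of the path. Along this step, the path has a single stage.

The height of the climb comes next, across five methods. Keeping the structures of the saddle point and of the minima on both sides as B3LYP-D3(BJ)/def2-SVP gave them, the barrier in free energy (harmonic, 1 M) above the minimum at the reactant end of the path in the gas phase is 14.1 kcal/mol at B3LYP-D3(BJ)/def2-SVP, 14.5 kcal/mol at B3LYP-D3(BJ)/def2-TZVP, 15.5 kcal/mol at M06-2X/6-31G(d), 15.6 kcal/mol at ωB97X-D/def2-SVP and 14.9 kcal/mol at ωB97M-V/def2-TZVP. The blind forecast of 18.0 kcal/mol for the barrier in free energy (harmonic, 1 M) above the minimum at the reactant end of the path at ωB97M-V/def2-TZVP//B3LYP-D3(BJ)/def2-SVP in the gas phase lies 3.1 kcal/mol over the calculated value.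

Then the two ends of the step. Between them the calculation has a reaction energy of -14.6 kcal/mol in free energy (harmonic, 1 M) between the minima at the two ends of the path at ωB97M-V/def2-TZVP//B3LYP-D3(BJ)/def2-SVP in the gas phase.

Now the continuum media, two models for each of two solvents. Going from the gas phase to a conductor-like polarizable continuum model of toluene at B3LYP-D3(BJ)/def2-SVP, in electronic energy, moves the barrier, counted from the minimum at the reactant end of the path, by 0.2 kcal/mol, which counts as about the same. Going from the gas phase to the SMD (solvation model based on density) continuum model of toluene at B3LYP-D3(BJ)/def2-SVP, in electronic energy, moves the barrier, counted from the minimum at the reactant end of the path, by 0.9 kcal/mol, which counts as about the same. Going from the gas phase to a conductor-like polarizable continuum model of acetonitrile at B3LYP-D3(BJ)/def2-SVP, in electronic energy, moves the barrier, counted from the minimum at the reactant end of the path, by 0.5 kcal/mol, which counts as about the same. Going from the gas phase to the SMD (solvation model based on density) continuum model of acetonitrile at B3LYP-D3(BJ)/def2-SVP, in electronic energy, lowers the barrier, counted from the minimum at the reactant end of the path, by 1.2 kcal/mol.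

Back to the geometry, and to the one bond that is new in the drawing. The finished ring has N7-N9 at 1.36 Å at the product end of the path. The optimised saddle point has N7-N9 at 2.17 Å at the transition state. The forecast of 2.00 Å for N7-N9 is 0.17 Å shorter than the calculated value.

One convention before going on: charges are IAO charges and bond orders are Wiberg bond orders in the IAO basis, at B3LYP-D3(BJ)/def2-SVP.

Now the two atoms that meet. On N7 the calculation has a charge of -0.32 e on N7 at the reactant end of the path, then a charge of -0.24 e on N7 at the transition state. On N9 the same two points show a charge of -0.12 e on N9 at the reactant end of the path, then a charge of -0.07 e on N9 at the transition state.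

What remains is the state of the bonds at the saddle point. The new bond has a bond order of 0.33 for N7-N9, and N7-N9 has covered 25% of the way to its product bond order. The other three bonds that change show a bond order of 1.15 for C4-N3, a bond order of 1.68 for N7-C4 and a bond order of 2.21 for N1-N9. The blind forecast that the transition state would be early holds: the transition state is early.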